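I start with the bonds. In `CO[C:1]1=[CH:12][CH2:7][CH2:10][CH:5]=[C:3]1C.Cl[C:11]#[CH:6]>>CO[c:1]1[cH:12][cH:7][cH:10][cH:5][c:3]1C.Cl[CH:11]=[CH2:6]` I have to make H7-C6 and H10-C11, and I have to break H7-C7 and C10-H10. The step drawn here, read from left to right, is a transfer of two hydrogens from a cyclohexadiene to an alkyne, drawn as one step. The ring of the left-hand molecule has six atoms, and C7 and C10 are neighbours in it. Each of these two carbons gives up one hydrogen. H7 goes to C6. H10 goes to C11, the carbon that bears the chlorine. The ring on the right still carries the methoxy group on C1 and the methyl group on C3.

Now my questions. How high is the saddle point of this step? What becomes of that number when I change the kind of energy? What becomes of it when I change the level on the same structures? Where does the step end?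

I need a convention before any energy. The level is ωB97M-V/def2-TZVP//B3LYP-D3(BJ)/def2-SVP in the gas phase, the energies are given in electronic energy and a barrier is counted from the separated molecules, unless something else is named. I start from a barrier of 33.1 kcal/mol at ωB97M-V/def2-TZVP//B3LYP-D3(BJ)/def2-SVP in the gas phase, in electronic energy, above the separated molecules.

Now I go through the kinds of energy. Zero-point energy comes in, and I write down a barrier of 30.2 kcal/mol at ωB97M-V/def2-TZVP//B3LYP-D3(BJ)/def2-SVP in the gas phase, in electronic energy with zero-point energy, above the separated molecules. Seen as a shift, the barrier, counted from the separated molecules, falls by 2.9 kcal/mol when electronic energy with zero-point energy takes the place of electronic energy at B3LYP-D3(BJ)/def2-SVP in the gas phase.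

The enthalpy of activation is the difference in enthalpy between the transition state and the separated reactants. Enthalpy brings me to a barrier of 29.7 kcal/mol at ωB97M-V/def2-TZVP//B3LYP-D3(BJ)/def2-SVP in the gas phase, in enthalpy, above the separated molecules. Seen as a shift again, the barrier, counted from the separated molecules, falls by 3.4 kcal/mol when enthalpy takes the place of electronic energy at B3LYP-D3(BJ)/def2-SVP in the gas phase.

Next I note a barrier of 40.7 kcal/mol at ωB97M-V/def2-TZVP//B3LYP-D3(BJ)/def2-SVP in the gas phase, in free energy (harmonic, 1 atm), above the separated molecules. The treatment of the low modes comes after that, and I write down a barrier of 41.5 kcal/mol at ωB97M-V/def2-TZVP//B3LYP-D3(BJ)/def2-SVP in the gas phase, in free energy (low modes after Grimme, 1 atm), above the separated molecules. Then I turn to the standard state, which gives me a barrier of 38.8 kcal/mol at ωB97M-V/def2-TZVP//B3LYP-D3(BJ)/def2-SVP in the gas phase, in free energy (harmonic, 1 M), above the separated molecules. The same standard state with the other treatment of the low modes gives a barrier of 39.6 kcal/mol at ωB97M-V/def2-TZVP//B3LYP-D3(BJ)/def2-SVP in the gas phase, in free energy (low modes after Grimme, 1 M), above the separated molecules.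

Now I hold the structures still and swap the level. Level after level on the same structures (the saddle point and the minima on both sides, from B3LYP-D3(BJ)/def2-SVP), the barrier in electronic energy above the separated molecules in the gas phase reads 22.2 kcal/mol at B3LYP-D3(BJ)/def2-SVP, 23.3 kcal/mol at B3LYP-D3(BJ)/6-31G(d), 27.9 kcal/mol at ωB97X-D/def2-SVP, 31.1 kcal/mol at ωB97X-D/def2-TZVP and 33.1 kcal/mol at ωB97M-V/def2-TZVP. I take the shifts one by one. With B3LYP-D3(BJ)/def2-SVP as the reference, B3LYP-D3(BJ)/6-31G(d)//B3LYP-D3(BJ)/def2-SVP gives a barrier, counted from the separated molecules, that is 1.1 kcal/mol higher, in electronic energy in the gas phase. Next in line, with B3LYP-D3(BJ)/def2-SVP as the reference, ωB97X-D/def2-SVP//B3LYP-D3(BJ)/def2-SVP gives a barrier, counted from the separated molecules, that is 5.7 kcal/mol higher, in electronic energy in the gas phase. Then comes the triple-zeta basis, where with B3LYP-D3(BJ)/def2-SVP as the reference, ωB97X-D/def2-TZVP//B3LYP-D3(BJ)/def2-SVP gives a barrier, counted from the separated molecules, that is 8.9 kcal/mol higher, in electronic energy in the gas phase.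

Last question: where does the step end? I find a -57.3 kcal/mol reaction energy at ωB97M-V/def2-TZVP//B3LYP-D3(BJ)/def2-SVP in the gas phase, in electronic energy, between the minima at the two ends of the path. I also note a -61.5 kcal/mol reaction energy at B3LYP-D3(BJ)/def2-SVP in the gas phase, in electronic energy, between the minima at the two ends of the path.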